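The opening thought on seeing `FC(F)(F)/[C:7](=[CH:8]/[C:2](c1ccoc1)=[O:3])[O:5][SiH3:9]>>FC(F)(F)[C:7](/[CH:8]=[C:2](/c1ccoc1)[O:3][SiH3:9])=[O:5]` goes to the silyl group. It stands on O5 on the left of the arrow and on O3 on the right. As drawn, from left to right, this step is a 1,5-shift of a silyl group between the two oxygens of a silyl enol ether of a 1,3-dicarbonyl compound. The drawing alone supplies the bond changes: O3-Si9 forms and O5-Si9 breaks. In the same step, C7-O5 rises to a double bond and C2-C8 rises to a double bond, while O3-C2 drops to a single bond and C8-C7 drops to a single bond. The carbon C8 carries the one hydrogen of the chain and links C2 to C7. The trifluoromethyl group stands on C7, and the furan ring stands on C2.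

The forecaster pictured silicon passing through a five-coordinate arrangement with both oxygens in the apical positions. It thought silicon would take up such a geometry easily, so the barrier should stay beneath that of an analogous carbon shift. The cyclic array should also cost some conjugation, and that loss would push the barrier back up. The forecaster expected the trifluoromethyl group on C7 to pull density from O5 and to ease the departure of silicon. It expected the furan ring on C2 to raise the donor ability of O3 and to help the forming bond. Both effects should shift the barrier only slightly. The forecaster reasoned that the symmetric nature of a silyl exchange would keep the transition state central. It expected the two silicon-oxygen distances to be close at that point, with the breaking O5-Si9 distance a little shorter than the forming O3-Si9 distance.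

The energies need their convention. Barriers are counted from the minimum at the reactant end of the path; unless something else is named they are given in free energy (harmonic, 1 M), in the gas phase, at ωB97M-V/def2-TZVP//B3LYP-D3(BJ)/def2-SVP. The path runs in one stage, and its saddle point has a single imaginary frequency of 264i cm-1. For the climb to that saddle point, the calculation gives a barrier of 7.4 kcal/mol in free energy (harmonic, 1 M) above the minimum at the reactant end of the path at ωB97M-V/def2-TZVP//B3LYP-D3(BJ)/def2-SVP in the gas phase. The blind forecast of 17.0 kcal/mol for the barrier in free energy (harmonic, 1 M) above the minimum at the reactant end of the path at ωB97M-V/def2-TZVP//B3LYP-D3(BJ)/def2-SVP in the gas phase lies 9.6 kcal/mol over the calculated value. The two ends of the path are then joined by a reaction energy in free energy (harmonic, 1 M) between the minima at the two ends of the path at ωB97M-V/def2-TZVP//B3LYP-D3(BJ)/def2-SVP in the gas phase that comes to -0.7 kcal/mol.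

The geometry of the transfer comes next, beginning with the oxygen that silicon leaves. The optimised reactant has O5-Si9 measuring 1.72 Å at the reactant end of the path, and the saddle point has O5-Si9 measuring 1.91 Å at the transition state. The forecast of 1.94 Å for O5-Si9 is 0.03 Å longer than the calculated value and counts as a hit. On the receiving oxygen, the optimised product has O3-Si9 measuring 1.72 Å at the product end of the path, and the saddle point has O3-Si9 measuring 1.91 Å at the transition state. The forecast of 2.02 Å for O3-Si9 is 0.11 Å longer than the calculated value and counts as a hit. O3-Si9 at the transition state, 1.91 Å, and O5-Si9, 1.91 Å, are about the same.

How far have the bonds come at the saddle point? Here the bond orders are of Wiberg's kind, in the IAO basis and the charges are IAO charges, at B3LYP-D3(BJ)/def2-SVP. The two bonds to silicon show an O3-Si9 bond order of 0.47 at the transition state and an O5-Si9 bond order of 0.46. O3-Si9 has made 60% of its change in bond order, and O5-Si9 has made 39% of its change in bond order. Along the chain between the oxygens, the structure shows a C2-C8 bond order of 1.26 and a C8-C7 bond order of 1.43. The two carbon-oxygen links show a C7-O5 bond order of 1.38 and an O3-C2 bond order of 1.39. On average the two forming and breaking bonds stand at 50% of their change in bond order, and the calculation reports a synchronicity of 0.79 at the transition state. Of the stretching of the two forming and breaking bonds in the imaginary mode, O3-Si9 makes up 50%. The blind forecast that the transition state would be central holds: the saddle point is central.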